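`COC[N:9]=[N+:5]=[N-:3].Fc1ccccc1[C:6]#[CH:4]>>COC[n:9]1[n:5][n:3][c:6](-c2ccccc2F)[cH:4]1`

`COC[N:9]=[N+:5]=[N-:3].c1coc([C:6]#[CH:4])n1>>COC[n:9]1[n:5][n:3][c:6](-c2ncco2)[cH:4]1`

As drawn, from left to right, either reaction is a 1,3-dipolar cycloaddition of an azide to an alkyne.

The azide is the same in both reactions: methoxymethyl azide, with a methyl ether oxygen joined through one methylene carbon to a chain of three nitrogens. N9 is the nitrogen bonded to that methylene carbon, N5 the middle nitrogen and N3 the end nitrogen. The other partner is a terminal alkyne in both reactions, with C4 as the carbon that carries hydrogen and C6 as the inner alkyne carbon. The bond changes are shared too. Two bonds form, N9-C4 and N3-C6, and nothing breaks in the drawing. The one change is the group on C6. In the 2-fluorophenyl member it is a benzene ring joined to C6 through one ring carbon, with fluorine on the neighbouring ring carbon. In the oxazol-2-yl member it is a five-membered ring of three carbons, one oxygen and one nitrogen, joined to C6 through the carbon between oxygen and nitrogen. Either group sits directly on C6, an atom that takes up a new bond, and one atom away from C4. Each product is a triazole, a five-membered ring of N9, N5, N3, C6 and C4, with methoxymethyl on N9, hydrogen on C4, and the 2-fluorophenyl or oxazol-2-yl group on C6.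

Either member's barrier starts from the separated molecules; gaps of 1.0 kcal/mol or less are left uncalled; the numbers compared are electronic energies in the gas phase; the energies at both levels rest on the geometries optimised at B3LYP-D3(BJ)/def2-SVP.

At B3LYP/def2-SVP the barrier is 20.7 kcal/mol for the 2-fluorophenyl member and 19.0 kcal/mol for the oxazol-2-yl member: the oxazol-2-yl member has the lower barrier, by 1.7 kcal/mol.

The 2-fluorophenyl member comes to a barrier of 13.8 kcal/mol at B3LYP-D3(BJ)/def2-SVP, the oxazol-2-yl member to one of 13.2 kcal/mol; at 0.6 kcal/mol apart the two are too close to call.

From B3LYP/def2-SVP to B3LYP-D3(BJ)/def2-SVP the 2-fluorophenyl member's barrier moves by -6.9 kcal/mol and the oxazol-2-yl member's by -5.8 kcal/mol: the gap (the oxazol-2-yl member's barrier less the 2-fluorophenyl member's) goes from -1.7 kcal/mol to -0.6 kcal/mol and so moves by 1.1 kcal/mol.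

For the 420 pairs counted in this class, which 327 reactions make up, a gap moves by 0.6 kcal/mol in the median where a barrier moves by 6.4 kcal/mol (sizes alone), and by 1.4 kcal/mol or less in eight pairs of ten; of the 213 pairs whose gap is called at B3LYP/def2-SVP, the order at B3LYP-D3(BJ)/def2-SVP is the same in 163, the reverse in 7 and too close to call in 43; the count takes in this pair too.

Turning to a further pair of the class, what the gap is at B3LYP/def2-SVP serves as the estimate at B3LYP-D3(BJ)/def2-SVP, and eight of ten stay within 1.4 kcal/mol of that; a barrier by itself moves by 6.4 kcal/mol in the median, at least twice as far as a gap (0.6 kcal/mol); what is counted is what the change of level does to a pair's gap, not the error of either level.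

Worked on this pair: a move of 1.1 kcal/mol, within the allowance of 1.4 kcal/mol; the order of the two is called at B3LYP/def2-SVP and too close to call at B3LYP-D3(BJ)/def2-SVP.

How often such an estimate holds was counted on some computed cases of the class; for further cases it may hold less often.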